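The bonds to be made and broken in `[CH:8]#[N+:1][NH-:6].COC(=O)C[C:2]#[C:5]C>>COC(=O)C[c:2]1[nH:6][n:1][cH:8][c:5]1C` can be read off the labels: C8-C5 and N6-C2 form, and every pair of atoms bonded on the left stays bonded on the right. As drawn, from left to right, this step is a 1,3-dipolar cycloaddition of a nitrile imine to an alkyne. On the left, N1 stands between C8, which carries one hydrogen, and N6, which carries the other, with a positive formal charge on N1 and a negative one on N6. C8 and N1 are joined by a triple bond, as are C2 and C5 in the other reactant. There C5 bears a methyl group, and C2 bears a methylene group attached to the ester group. The new bonds join the two ends of the three-atom reactant to the two alkyne carbons: C8 goes to the methyl-bearing C5 and N6 goes to C2. The product has a ring of five atoms, C2, N6, N1, C8 and C5, with both hydrogens still in place.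

At the saddle point the reacting atoms form a ring of five atoms. That saddle point and the minima on both sides were optimised at B3LYP-D3(BJ)/def2-SVP, and each other level in this account is a single point on those same geometries. Two questions stay open. What does a change of level do to the barrier, and how high is that barrier at each level? And what is the energy between the two sides at each level? What follows is electronic energy at B3LYP-D3(BJ)/def2-SVP in the gas phase, with each barrier counted from the separated molecules, wherever nothing else is named.

Start with the shifts, one functional after another. Within the family of the geometry's own level, in electronic energy in the gas phase, the change from B3LYP-D3(BJ)/def2-SVP to B3LYP/6-31G(d)//B3LYP-D3(BJ)/def2-SVP raises the barrier, counted from the separated molecules, by 5.1 kcal/mol. For the same family with a different basis set, in electronic energy in the gas phase, the change from B3LYP-D3(BJ)/def2-SVP to B3LYP-D3(BJ)/def2-TZVP//B3LYP-D3(BJ)/def2-SVP raises the barrier, counted from the separated molecules, by 3.5 kcal/mol. A different functional comes next, with one basis set and then another. With the first, in electronic energy in the gas phase, the change from B3LYP-D3(BJ)/def2-SVP to M06-2X/6-311+G(d,p)//B3LYP-D3(BJ)/def2-SVP raises the barrier, counted from the separated molecules, by 3.6 kcal/mol. With the second, in electronic energy in the gas phase, the change from B3LYP-D3(BJ)/def2-SVP to M06-2X/def2-TZVP//B3LYP-D3(BJ)/def2-SVP raises the barrier, counted from the separated molecules, by 5.6 kcal/mol. A further functional closes the sequence, and in electronic energy in the gas phase, the change from B3LYP-D3(BJ)/def2-SVP to ωB97X-D/def2-TZVP//B3LYP-D3(BJ)/def2-SVP raises the barrier, counted from the separated molecules, by 6.7 kcal/mol.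

With the shifts in hand, the barriers themselves come in the same order of levels, headed by the geometry's own. The barrier in electronic energy above the separated molecules in the gas phase, always with the saddle point and the minima on both sides as optimised at B3LYP-D3(BJ)/def2-SVP, comes to 5.2 kcal/mol at B3LYP-D3(BJ)/def2-SVP, 10.3 kcal/mol at B3LYP/6-31G(d), 8.7 kcal/mol at B3LYP-D3(BJ)/def2-TZVP, 8.8 kcal/mol at M06-2X/6-311+G(d,p), 10.8 kcal/mol at M06-2X/def2-TZVP and 11.9 kcal/mol at ωB97X-D/def2-TZVP.

Now the reaction energies, in that order again. The geometry's own level has a -110.2 kcal/mol reaction energy at B3LYP-D3(BJ)/def2-SVP in the gas phase, in electronic energy, between the separate, relaxed molecules of the two sides. Its neighbour in the family shows a -104.7 kcal/mol reaction energy at B3LYP/6-31G(d)//B3LYP-D3(BJ)/def2-SVP in the gas phase, in electronic energy, between the separate, relaxed molecules of the two sides. The next entry in the sequence is a -101.5 kcal/mol reaction energy at B3LYP-D3(BJ)/def2-TZVP//B3LYP-D3(BJ)/def2-SVP in the gas phase, in electronic energy, between the separate, relaxed molecules of the two sides. The second functional brings a -109.7 kcal/mol reaction energy at M06-2X/6-311+G(d,p)//B3LYP-D3(BJ)/def2-SVP in the gas phase, in electronic energy, between the separate, relaxed molecules of the two sides. Its other basis set brings a -107.2 kcal/mol reaction energy at M06-2X/def2-TZVP//B3LYP-D3(BJ)/def2-SVP in the gas phase, in electronic energy, between the separate, relaxed molecules of the two sides. The sequence closes with a -110.1 kcal/mol reaction energy at ωB97X-D/def2-TZVP//B3LYP-D3(BJ)/def2-SVP in the gas phase, in electronic energy, between the separate, relaxed molecules of the two sides.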